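Let us start with what the board shows. The difluoromethyl reaction is drawn as `FC(F)[C:2]#[N+:3][S-:7].C[C:6](C)=[CH:5]C=O>>C[C:6]1(C)[S:7][N:3]=[C:2](C(F)F)[C@H:5]1C=O`, and the hydrogen member as `[CH:2]#[N+:3][S-:7].C[C:6](C)=[CH:5]C=O>>C[C:6]1(C)[S:7][N:3]=[CH:2][C@H:5]1C=O`. The enal `C[C:6](C)=[CH:5]C=O` is common to both: C5 carries the aldehyde group and C6 carries two methyl groups. The new bonds are C2-C5 and S7-C6, C2-N3 drops from a triple to a double bond, and C5-C6 drops to a single bond. Each product holds a five-membered ring. The one change sits directly on C2, an atom that gains a bond: a difluoromethyl group in one member, a hydrogen in the other.

From the structures alone, what should that group do? The forecaster reasoned that the two fluorines would pull electron density out of the dipole. That should weaken the charge transfer toward the enal and raise the barrier. The added group should also make bending the dipole out of linearity costlier, and it should bring some penalty as C2 approaches C5. The forecaster expected the hydrogen member to have the lower barrier, and it guessed the size of the gap as well.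

Barriers are counted from the separated molecules; unless something else is named they are given in electronic energy, in the gas phase, at ωB97M-V/def2-TZVP//B3LYP-D3(BJ)/def2-SVP. The blind forecast that the hydrogen member would have the lower barrier does not hold: the barrier in electronic energy above the separated molecules at ωB97M-V/def2-TZVP//B3LYP-D3(BJ)/def2-SVP in the gas phase for the hydrogen member, 7.4 kcal/mol, is higher than that for the difluoromethyl member, 4.7 kcal/mol. On the width of the gap, the blind forecast of 2.0 kcal/mol for the gap by which the hydrogen member would lie below the other, both barriers taken in electronic energy above the separated molecules at ωB97M-V/def2-TZVP//B3LYP-D3(BJ)/def2-SVP in the gas phase, came out 4.7 kcal/mol too large. Between our two members, the barrier in electronic energy above the separated molecules at ωB97M-V/def2-TZVP//B3LYP-D3(BJ)/def2-SVP in the gas phase of the difluoromethyl member lies 2.7 kcal/mol below that of the hydrogen member.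

Now we turn to the transition states, and we need one convention for them: the charges are IAO charges and the bond orders are of Wiberg's kind, in the IAO basis, at B3LYP-D3(BJ)/def2-SVP. The group stands on C2. The next bond to ask about is C2-C5. The two members are about the same in the C2-C5 distance, the charge on C5 and the charge on C6, all at the transition state. Then we walk across the board to the other new bond, S7-C6. Here S7-C6 at the transition state of the hydrogen member, 2.76 Å, is longer than that bond at the transition state of the difluoromethyl member, 2.71 Å.

How evenly do the two bonds change within each member? At the transition state of the hydrogen member, S7-C6 and C2-C5 are about equally far along, and at the transition state of the difluoromethyl member, S7-C6 and C2-C5 are about equally far along. And where on the path do these saddle points stand? The transition state is early in both members.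

Next we look at the atom that carries the change. On that carbon, the charge on C2 at the transition state of the hydrogen member, -0.01 e, is more negative than that at the transition state of the difluoromethyl member, 0.09 e. At the sulfur end, the charge on S7 at the transition state of the hydrogen member, 0.00 e, is more negative than that at the transition state of the difluoromethyl member, 0.04 e.

Where does the step end? The reaction energy in electronic energy between the separate, relaxed molecules of the two sides at ωB97M-V/def2-TZVP//B3LYP-D3(BJ)/def2-SVP in the gas phase for the hydrogen member, -47.6 kcal/mol, is higher than that for the difluoromethyl member, -55.8 kcal/mol.

A second pair of barriers closes the board: the barrier in electronic energy above the separated molecules at B3LYP-D3(BJ)/def2-SVP in the gas phase for the hydrogen member, 4.7 kcal/mol, is higher than that for the difluoromethyl member, 1.3 kcal/mol.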